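On seeing `Fc1c(F)c(F)c(/[CH:6]=[CH:2]/[CH2:1][B:7](F)F)c(F)c1F>>Fc1c(F)c(F)c([C@H:6]([B:7](F)F)[CH:2]=[CH2:1])c(F)c1F`, the eye goes straight to the boron atom, which stands at one end of a three-carbon chain on the left and at the other end on the right. As drawn, from left to right, this step is a 1,3-borotropic shift of an allylboron compound. In the drawn reactant, B7 carries two fluorines and is bonded to the methylene carbon C1, while C2 and C6 share a double bond and C6 bears the pentafluorophenyl ring. In the drawn product the same ring stands on C6 beside B7 and one hydrogen, and the double bond lies between C1 and C2. B7-C1 breaks and B7-C6 forms; C2-C6 drops to a single bond, and C1-C2 rises to a double bond.

The forecaster pictured the empty p orbital of boron reaching to both ends of the allyl unit. B7 would then be partly bonded to C1 and C6 in a bridged transition state. The forecaster reasoned that the two fluorines would donate lone-pair density into that orbital and would leave boron a weaker acceptor. A weaker acceptor should make the bridged, electron-deficient structure costlier to reach. The forecaster argued that the conjugation between the alkene and the pentafluorophenyl ring would be lost on the way to the product. The strongly withdrawing ring was thought to make C6 a poorer donor toward boron, so that the new bond should be reluctant to form. The product was therefore expected to lie somewhat uphill of the reactant. The forecaster inferred that the saddle point would lie past the midpoint of the path and would count as late. The forecaster guessed a figure for the barrier and one for each boron-carbon distance, and it expected the breaking bond to be the longer.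

The calculation locates a saddle point for this step, and the motion across it comes first. The optimised structure has a single imaginary frequency of 485i cm-1. Of the stretching of the two forming and breaking bonds in the imaginary mode, B7-C6 makes up 45%.

The height of the saddle point is the next question. For the energies that follow, energies are given in free energy (low modes after Grimme, 1 M) at B3LYP-D3(BJ)/def2-SVP in the gas phase, unless something else is named, and a barrier is counted from the minimum at the reactant end of the path. One treatment of the geometries gives a barrier of 30.6 kcal/mol in free energy (low modes after Grimme, 1 M) above the minimum at the reactant end of the path at M06-2X/6-31G(d)//B3LYP-D3(BJ)/def2-SVP in the gas phase. A second gives a barrier of 31.1 kcal/mol in free energy (low modes after Grimme, 1 M) above the minimum at the reactant end of the path at M06-2X/6-311+G(d,p)//B3LYP-D3(BJ)/def2-SVP in the gas phase. A third gives a barrier of 33.6 kcal/mol in free energy (low modes after Grimme, 1 M) above the minimum at the reactant end of the path at ωB97X-D/6-311+G(d,p)//B3LYP-D3(BJ)/def2-SVP in the gas phase.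

The surrounding medium can be examined as well, with two continuum treatments as the examples. Going from the gas phase to a conductor-like polarizable continuum model of acetonitrile at B3LYP-D3(BJ)/def2-SVP, in electronic energy, lowers the barrier, counted from the reactant at its lowest located minimum, by 1.6 kcal/mol. Going from the gas phase to a conductor-like polarizable continuum model of toluene at B3LYP-D3(BJ)/def2-SVP, in electronic energy, moves the barrier, counted from the reactant at its lowest located minimum, by 0.9 kcal/mol, which counts as about the same.

Returning to the free energy, the calculation arrives at a barrier of 33.8 kcal/mol in free energy (low modes after Grimme, 1 M) above the minimum at the reactant end of the path at B3LYP-D3(BJ)/def2-SVP in the gas phase. The blind forecast of 24.0 kcal/mol for the barrier in free energy (low modes after Grimme, 1 M) above the minimum at the reactant end of the path at B3LYP-D3(BJ)/def2-SVP in the gas phase was 9.8 kcal/mol too low. The same path carries a 5.0 kcal/mol reaction energy in free energy (low modes after Grimme, 1 M) between the minima at the two ends of the path at B3LYP-D3(BJ)/def2-SVP in the gas phase.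

The geometry of the saddle point comes next, beginning with the new bond. The optimised structure has B7-C6 at 1.82 Å at the transition state. The forecast of 2.10 Å for B7-C6 was 0.28 Å too long. In the product this bond has B7-C6 at 1.58 Å at the product end of the path. The bond that is given up has B7-C1 at 1.57 Å at the reactant end of the path, and the saddle point has B7-C1 at 1.87 Å at the transition state. The forecast of 2.20 Å for B7-C1 was 0.33 Å too long.

There remains the question of where along the path the saddle point stands, and for that the electronic structure is the better guide. Here the charges are IAO charges and the bond orders are of Wiberg's kind, in the IAO basis. The two bonds to boron show a B7-C6 bond order of 0.51 at the transition state and a B7-C1 bond order of 0.49. The carbon chain shows a C1-C2 bond order of 1.33 and a C2-C6 bond order of 1.20. Along the path the bonds change in one stage. B7-C6 has covered 54% of the way to its product bond order at the transition state, and B7-C1 has covered 50% of the way to its product bond order. The two forming and breaking bonds have made 52% of their change in bond order on average. The blind forecast that the transition state would be late does not hold: the saddle point is central.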